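Which bonds have to be made, and which have to drop to a single bond, in `C/[N:1]=[N+:5](\C)[N-:3]C(=O)C(F)(F)F.O=[N+]([O-])[CH:6]=[CH2:7]>>C[N:1]1[N:5](C)[N:3](C(=O)C(F)(F)F)[C@@H:6]([N+](=O)[O-])[CH2:7]1`, and what barrier does the calculation give for this step and for a next step of its class?

As drawn, from left to right, this step is a 1,3-dipolar cycloaddition of an azimine to an alkene.

Two bonds have to be made: N1-C7 and N3-C6. In the same step, the drawn double bond N1-N5 drops to a single bond, and the drawn double bond C7-C6 drops to a single bond.

The azimine `C/[N:1]=[N+:5](\C)[N-:3]C(=O)C(F)(F)F` is a chain of three nitrogen atoms. N1 stands at one end of the chain and bears a methyl group. N5 is the middle atom: it carries the formal positive charge and a second methyl group. N3 stands at the other end, singly bonded to N5, and carries the formal negative charge. It also bears a trifluoroacetyl group, a carbonyl carbon with a trifluoromethyl group on it.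

The alkene `[CH2:7]=[CH:6][N+](=O)[O-]` is nitroethene. C6 bears the nitro group and one hydrogen, and C7 is the methylene end, with two hydrogens. The two carbons of the alkene meet the two ends of the chain: C7 joins N1 and C6 joins N3, so the carbon with the nitro group comes to stand on the nitrogen with the trifluoroacetyl group.

The product `C[N:1]1[CH2:7][C@H:6]([N+](=O)[O-])[N:3](C(=O)C(F)(F)F)[N:5]1C` contains a new five-membered ring of three nitrogen and two carbon atoms. N1 and N5 bear their methyl groups, N3 its trifluoroacetyl group, and C6, a stereocentre as drawn, its nitro group and hydrogen. N5 and N3 carry no formal charge there.

Counted from the complex of the two partners: electronic energies, gas phase, geometries from B3LYP-D3(BJ)/def2-SVP throughout. A complex of the two molecules lies 13.0 kcal/mol below them at B3LYP-D3(BJ)/def2-SVP, and the saddle point 2.0 kcal/mol below them: counted from the separated molecules the barrier would be negative, so the barriers here count from the complex. One caution: in a basis of this size each partner borrows the other's basis functions once the two are close, which lowers the complex and the transition state by a few kcal/mol against the separated molecules (basis-set superposition). This step's barrier is 11.0 kcal/mol at B3LYP-D3(BJ)/def2-SVP and 14.2 kcal/mol at B3LYP-D3(BJ)/def2-TZVP: it moves by +3.2 kcal/mol. The class's own record, 186 steps computed alike: a median move of +2.9 kcal/mol, eight of ten from +2.0 kcal/mol to +3.9 kcal/mol: this step lies inside that span. A next step of this class computed alike: its barrier at B3LYP-D3(BJ)/def2-SVP plus the class's median, give or take 1.0 kcal/mol, is what to expect at B3LYP-D3(BJ)/def2-TZVP: it held in eight of ten or more of these steps. For this step too the sum came within the allowance: 13.9 kcal/mol, 0.3 kcal/mol from its barrier at B3LYP-D3(BJ)/def2-TZVP; without the median added the miss is 3.2 kcal/mol; this step is itself among the 186 steps counted.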